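Start with the groups that sit on and next to the reacting atoms in this reaction: `C[C:4](C)([OH:5])[CH:8](N)[CH:2]=O>>C[C:4](C)=[CH:8]N.O=[CH:2][OH:5]`. The bonds that change in this step: a carbon-oxygen bond forms, a carbon-carbon bond breaks, a carbon-oxygen bond breaks and a carbon-carbon single bond becomes a double bond; the members of its class, steps that start from one molecule, drawn from two public data sets and recomputed here, share this pattern. In the steps of one class the same bonds change and the same ones share an atom; the members have at most 10 non-hydrogen atoms. What sits at C4? You find two methyl groups and the hydroxyl oxygen O5, with C8 as its fourth neighbour. C8 carries the amino group and one hydrogen, and its remaining bond runs to C2. And C2? That is the carbon of an aldehyde group, with a doubly bonded oxygen and one hydrogen. The reactant is one open-chain molecule, an amino alcohol with an aldehyde end. Where does O5 end up? On C2: the C2-O5 bond forms and the C4-O5 bond breaks. What happens to the chain? The C8-C2 bond breaks, and that cuts the one molecule in two. C4-C8 rises to a double bond. Which atoms take part at the saddle point? There the reacting atoms C2, O5, C4 and C8 form a ring of four atoms. What do you have at the end of the step? You have two molecules: an enamine, whose new double bond joins C4, with its two methyl groups, to C8, with the amino group; and formic acid, in which C2 holds O5 beside its carbonyl oxygen. Both barriers are electronic energies in the gas phase, counted from the minimum at the reactant end of the path, on geometries from B3LYP-D3(BJ)/def2-SVP. From M06-2X/def2-TZVP to ωB97M-V/def2-TZVP this step's barrier goes from 58.1 kcal/mol to 55.6 kcal/mol: by -2.5 kcal/mol. Of its class 343 steps are computed alike: for them that move has a median of -2.2 kcal/mol, and eight of ten lie between -3.1 kcal/mol and -0.5 kcal/mol: this step lies inside that span. Take the barrier at M06-2X/def2-TZVP of a next step computed alike and add the median of its class; the barrier at ωB97M-V/def2-TZVP should lie within 1.7 kcal/mol of that: eight of ten or more of the counted steps lay inside. If nothing is added, this step's barrier at M06-2X/def2-TZVP is 2.5 kcal/mol off the one at ωB97M-V/def2-TZVP; adding the median gives 55.9 kcal/mol and leaves 0.3 kcal/mol: within the allowance. This step is itself among the 343 steps counted.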